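The question is which bonds the step `[CH:8]#[N+:3][CH2-:6].C[C:7]#[C:4]c1cccc(Cl)c1>>C[C:7]1=[C:4](c2cccc(Cl)c2)[CH:8]=[N:3][CH2:6]1` makes and breaks, and what barrier it carries. As drawn, from left to right, this step is a 1,3-dipolar cycloaddition of a nitrile ylide to an alkyne.

Two bonds form, C8-C4 and C6-C7, and none breaks. The ylide is a chain of three heavy atoms: C8 carries one hydrogen and is joined by a triple bond to N3, which bears a formal positive charge, and N3 is singly bonded to C6, a methylene end with a formal negative charge. That triple bond is drawn double in the product. The alkyne is internal: C7 bears a methyl group, and C4 bears a phenyl ring with chlorine meta to the point of attachment. C4-C7 is triple in the alkyne and double in the product. The new bonds join the ends of the ylide to the two alkyne carbons, and the product is a neutral five-membered ring of C8, N3, C6, C7 and C4, with no formal charge on any atom.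

A barrier is counted from the separated molecules; the geometries are those optimised in the gas phase, and a solvent model enters by single-point energies on them; the level is B3LYP-D3(BJ)/def2-SVP throughout, and the kind of energy is electronic. In the gas phase this step's barrier is 9.3 kcal/mol; in a conductor-like polarizable continuum model of acetonitrile it is 11.0 kcal/mol; the shift with the change of medium is +1.7 kcal/mol. In the class as counted, 305 steps, the shift of the barrier has +1.8 kcal/mol as its median and +1.1 kcal/mol to +2.6 kcal/mol as the span of eight in ten; this step belongs to those counted and lies within that span. Where a further step of this class comes in, to get the barrier in the conductor-like model of acetonitrile, add 1.8 kcal/mol to the one in the gas phase, plus or minus 0.8 kcal/mol, the span's greatest distance from the median; the margin is as wide as the shift scatters in the class and says nothing of a model's accuracy. On the present step 9.3 kcal/mol plus 1.8 kcal/mol comes out at 11.1 kcal/mol, and the calculation in the conductor-like model of acetonitrile has 11.0 kcal/mol, and that leaves 0.1 kcal/mol, inside the margin; had nothing been added, 1.7 kcal/mol would lie between the two.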